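The reactant end of the path comes before any bond has started to change. The step as drawn is `FC(F)(F)O[C:8]1=[C:5](Cl)[C:10](=[O:2])[C:7](=[O:6])[O:9]1>>[O+:6]#[C-:7].FC(F)(F)O[C:8](=[O:9])[C:5](Cl)=[C:10]=[O:2]`. The step drawn here, read from left to right, is a loss of carbon monoxide from a furan-2,3-dione to an alpha-oxoketene.

The reactant, `[O:6]=[C:7]1[O:9][C:8](OC(F)(F)F)=[C:5](Cl)[C:10]1=[O:2]`, is a five-membered ring of four carbons and one oxygen. Going round it, one meets C8, C5, C10, C7 and O9, and O9 is bonded to both C7 and C8. The ring's one carbon-carbon double bond is C5-C8. C10 carries O2 as a ketone oxygen, and C7 carries O6 as the carbonyl oxygen of a cyclic ester whose ring oxygen is O9. C7 and C10 are directly bonded, so the two carbonyl groups are neighbours in the ring. C5 bears a chlorine atom. C8 bears a trifluoromethoxy group, attached through its oxygen, with three fluorines on the carbon of that group. The molecule holds no hydrogen.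

Two bonds break, O9-C7 and C7-C10. These are the two ring bonds at C7, so C7 leaves the ring with O6 as its only partner, and the pair is the carbon monoxide `[C-:7]#[O+:6]`. C7-O6 rises to a triple bond. No new bond forms between atoms that were apart in the reactant, and what remains of the ring is the open chain `[O:2]=[C:10]=[C:5](Cl)[C:8](=[O:9])OC(F)(F)F`. In that chain O9-C8 rises to a double bond, so the former ring oxygen O9 is now a carbonyl oxygen on C8. C5-C8 drops to a single bond, and C10-C5 rises to a double bond. C10 keeps its oxygen O2, and C5, C10 and O2 make up the ketene unit of the product. C8 is now the carbonyl carbon of a trifluoromethyl ester, linked to the ketene unit through C5. The chlorine atom stays on C5 and the trifluoromethoxy oxygen stays on C8, and the bonds to them are absent from the bonds that change.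

Energies are electronic, at B3LYP-D3(BJ)/def2-SVP in the gas phase, counted from the minimum at the reactant end of the path; how far a bond has come means the share made of its change in Wiberg bond order between the path's two ends. 17.9 kcal/mol is the barrier, +7.7 kcal/mol the reaction energy. At the saddle point O9-C7 measures 2.20 Å (bond order 0.16) and C7-C10 measures 1.98 Å (bond order 0.42). 68%: so far, on the mean, the two breaking bonds have come at the saddle point; over 158 steps of the class, computed alike, the median is 69%, and the middle eight tenths run from 65% to 74%: this step lies inside that span. Of these steps the half with a reaction energy of +18.8 kcal/mol or under has its saddle points at a median of 67%, the other half at 72%: in this class the bonds have come less far at the saddle points of the less uphill steps; this step is of the less uphill half. Three classes, computed alike and ordered by their median reaction energies, each with that median and, behind it, the median of how far the bonds have come at its saddle points: a 1,3-dipolar cycloaddition of a nitrile ylide to an alkene, 166 steps: -61.9 kcal/mol, 23%; a transfer of two hydrogens from an amine borane to a carbonyl group, 97 steps: -15.3 kcal/mol, 38%; this step's class, 158 steps: +18.8 kcal/mol, 69%. Over the steps of this step's class the bond in O9-C7's place is the further along at the saddle point in 78 of every 100, the one in C7-C10's place in 0; in 22 the two are level or no call can be made; in this step O9-C7 is the further along. In this step's class the bonds have come within 5 points of the class's median in eight of ten or more of the steps: so much to allow for on a next step of the class; less far the less uphill that next step is. At the more reliable ωB97M-V/def2-TZVP the median reaction energy for the 1,3-dipolar cycloaddition of a nitrile ylide to an alkene would be about -70 kcal/mol in place of -61.9 kcal/mol.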